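The bonds that have to be broken in `COc1ccc([C:1]2=[CH:7][C:6](=[O:8])[C:4](=[O:10])[N:5]2C)cc1>>COc1ccc(/[C:1]([CH:7]=[C:6]=[O:8])=[N:5]\C)cc1.[C-:4]#[O+:10]` are N5-C4 and C4-C6. The step drawn here, read from left to right, is a loss of carbon monoxide from a pyrrole-2,3-dione to an imidoylketene. The reactant, `COc1ccc([C:1]2=[CH:7][C:6](=[O:8])[C:4](=[O:10])[N:5]2C)cc1`, contains a five-membered ring of four carbon atoms and one nitrogen atom. Within that ring, N5 is bonded to C1 and C4, C1 is joined to C7 by a double bond, C7 is bonded to C6, and C6 is bonded to C4. Two carbonyl groups stand side by side in the ring: C6 bears O8 as a ketone, and C4 bears O10 as the carbonyl of an amide with N5. Beyond the ring, N5 carries a methyl group and C1 carries a para-methoxyphenyl group, while C7 carries one hydrogen atom. C4 stands between the two bonds that break, and it leaves the ring with O10 as carbon monoxide, `[C-:4]#[O+:10]`, drawn with a triple bond between the two atoms, a formal negative charge on C4 and a formal positive charge on O10. In the chain that remains, N5-C1 rises to a double bond, C7-C1 drops to a single bond, and C6-C7 rises to a double bond. The open-chain product, `C/[N:5]=[C:1](/[CH:7]=[C:6]=[O:8])c1ccc(OC)cc1`, is new in two places: N5, with its methyl group, is now an imine nitrogen on C1, and C6 is now the central carbon of a ketene, doubly bonded to both C7 and O8. On geometries from B3LYP-D3(BJ)/def2-SVP throughout: electronic energies in the gas phase, with barriers from the reactant at its lowest located minimum. The barrier of this step: 46.2 kcal/mol at B3LYP/def2-SVP; 46.0 kcal/mol at B3LYP-D3(BJ)/def2-SVP; the move, -0.2 kcal/mol. That move has a median of -0.6 kcal/mol in its class (125 steps computed alike) and runs from -1.1 kcal/mol to -0.2 kcal/mol in eight of ten: this step lies at the upper edge of that span. For a next step of this class computed alike: add the class's median to the barrier at B3LYP/def2-SVP and allow for 0.5 kcal/mol: in eight of ten or more of these steps the sum lay that near the barrier at B3LYP-D3(BJ)/def2-SVP. For this step the sum is 45.6 kcal/mol and the barrier at B3LYP-D3(BJ)/def2-SVP 46.0 kcal/mol: 0.4 kcal/mol apart, within the allowance; with nothing added the two barriers lie 0.2 kcal/mol apart; this step is itself among the 125 steps counted.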